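Bonds to sort out for `C[C:2]#[N+:4][O-:9].COC[C:8](C(=O)OC)=[CH2:7]>>COC[C@@:8]1(C(=O)OC)[O:9][N:4]=[C:2](C)[CH2:7]1`: C2-C7 and O9-C8 are the two to make, and none is drawn as breaking outright. As drawn, from left to right, this step is a 1,3-dipolar cycloaddition of a nitrile oxide to an alkene.

Note to self: go through it partner by partner. The three-atom piece is `C[C:2]#[N+:4][O-:9]`: a methyl group on C2, C2 triple-bonded to N4, and N4 singly bonded to O9. As drawn, N4 carries the formal plus charge and O9 the formal minus charge, and the molecule as a whole is neutral. C2 has only the methyl group and N4 as neighbours, while N4 and O9 carry no substituent at all.

The other partner is `[CH2:7]=[C:8](COC)C(=O)OC`, an alkene with its double bond between C7 and C8. C7 is a bare methylene end, two hydrogens and no other group. C8 is the substituted end: it bears a methyl ester group, attached through the carbonyl carbon, and a methoxymethyl group, attached through its methylene carbon. Both substituents of the alkene therefore sit on one carbon, and that carbon has no hydrogen.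

Now the pairing of the ends. The methyl-bearing carbon C2 meets the bare methylene end C7, and C2-C7 forms. O9 meets the substituted carbon C8, and O9-C8 forms. C2-N4 drops to a double bond. C7-C8 drops to a single bond. The link between N4 and O9 is drawn single on both sides, and the formal charges are gone from the drawn product.

That product is `COC[C@:8]1(C(=O)OC)[CH2:7][C:2](C)=[N:4][O:9]1`. It has a five-membered ring running C2, N4, O9, C8, C7 and back to C2. C2 keeps its methyl group and now has the double bond to N4. C7 is a ring methylene between C2 and C8. C8 has four different neighbours: O9, C7, the methyl ester group and the methoxymethyl group. It is drawn with one defined configuration.

At the saddle point the reacting atoms form a ring of five atoms, with the ester carbonyl group s-cis to the C7-C8 double bond. How far along are C2-C7 and O9-C8 at that point?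

How far a bond has come means the share that it has made of its change in Wiberg bond order between the path's two ends; energies are electronic, at B3LYP-D3(BJ)/def2-SVP, in the gas phase, counted from the complex of the two partners. 14.2 kcal/mol is the barrier, -32.9 kcal/mol the reaction energy. At the saddle point C2-C7 measures 2.17 Å (bond order 0.31) and O9-C8 measures 2.42 Å (bond order 0.16). There the two forming bonds have come 25% of their way on the mean; in its class, 1,461 steps computed alike, the median is 26% and eight of ten lie between 21% and 31%: this step lies inside that span. Halved at the median of their reaction energies, -34.6 kcal/mol, these steps show a median of 24% at the saddle points of the more downhill half and of 29% in the other half: in this class the bonds have come less far at the saddle points of the more downhill steps; this step is of the less downhill half. Three classes computed alike, in the order of their median reaction energies, each with that median and with the median of how far the bonds have come at its saddle points: this step's class, 1,461 steps: -34.6 kcal/mol, 26%; a Claisen-type [3,3]-sigmatropic rearrangement of an allyl vinyl or allyl aryl ether, sulfide or amine, 2,117 steps: -16.3 kcal/mol, 44%; a loss of carbon dioxide from a 1,3,4-oxathiazol-2-one to a nitrile sulfide, 44 steps: +8.6 kcal/mol, 62%. In this step's class the bonds have come within 5 points of the class's median in eight of ten or more of the steps: so much to allow for on a next step of the class; less far the more downhill that next step is. For steps of this kind the more reliable ωB97M-V/def2-TZVP puts the reaction energy about 10 kcal/mol lower than B3LYP-D3(BJ)/def2-SVP does, which would make it about -43 kcal/mol for this step. At ωB97M-V/def2-TZVP the median reaction energy for this step's class would be about -45 kcal/mol in place of -34.6 kcal/mol. At ωB97M-V/def2-TZVP the median reaction energy for the loss of carbon dioxide from a 1,3,4-oxathiazol-2-one to a nitrile sulfide would be about +18 kcal/mol in place of +8.6 kcal/mol.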